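How close can a forecast made from the structures alone come to the calculated transition state of this step?

Let us take it slowly, and start with what the forecaster had in hand. The forecaster could see the structures, the bonds that change, the level and the medium, but it could see no number of the calculation. You can look at the same drawing now: `C1CCC([C:3]([CH:7]=[C:10]=[O:4])=[O:1])C1.C[C:9]#[CH:5]>>C[c:9]1[o:1][c:3](C2CCCC2)[cH:7][c:10](=[O:4])[cH:5]1`. The step drawn here, read from left to right, is a [4+2] cycloaddition of an alpha-oxoketene with an alkyne to a 4H-pyran-4-one. To name the players, partner A is `[O:4]=[C:10]=[CH:7][C:3](=[O:1])C1CCCC1`, which bears O1, C3, O4, C7 and C10, and partner B is `[CH:5]#[C:9]C`, which bears C5 and C9.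

Read the drawing atom by atom. In partner A, C3 carries the cyclopentyl ring and the carbonyl oxygen O1. C7 links C3 to C10, and C10 carries O4. In partner B, the methyl group stands on C9, and C5 is the end that bears hydrogen. Two bonds must form, O1-C9 and C10-C5. The product on the right has a six-membered ring.

Now follow the forecaster's thinking. The forecaster reasoned that O1, C3, C7 and C10 would act as a four-atom component, with C9 and C5 as the two-atom partner. It argued that C10 would be strongly electrophilic and that O1 would be the nucleophilic end of that component. The forecaster thought that the methyl group would help C9 carry positive character, and that C5 would therefore be the end to attack C10. The forecaster inferred that the two bonds would form very unequally. It expected C10-C5 to be well advanced at the transition state and O1-C9 to trail far behind it. The forecaster expected a much longer forming distance for O1-C9 than for C10-C5.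

The barrier was weighed next. The forecaster reasoned that an easy approach of the oxygen would help, but that an unactivated alkyne would be a sluggish partner. It judged that losing the linear ketene conjugation would cost energy, and that the cyclopentyl group would nudge the barrier upward a little. The forecaster concluded that the transition state would be central on balance, midway in the leading bond and early in the lagging one.

Now we can open the calculation. Energies come next, and they need a fixed reference: barriers are counted from the complex of the two partners; unless something else is named they are given in electronic energy with zero-point energy, in the gas phase, at ωB97M-V/def2-TZVP//B3LYP-D3(BJ)/def2-SVP. Taken from one end of the path to the other, the step carries a reaction energy in electronic energy with zero-point energy between the minima at the two ends of the path at ωB97M-V/def2-TZVP//B3LYP-D3(BJ)/def2-SVP in the gas phase that comes to -49.0 kcal/mol. The climb to the transition state is a barrier in electronic energy with zero-point energy above the complex of the two partners at ωB97M-V/def2-TZVP//B3LYP-D3(BJ)/def2-SVP in the gas phase that comes to 25.0 kcal/mol. The blind forecast of 22.0 kcal/mol for the barrier in electronic energy with zero-point energy above the complex of the two partners at ωB97M-V/def2-TZVP//B3LYP-D3(BJ)/def2-SVP in the gas phase lies 3.0 kcal/mol under the calculated value.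

From the energy we go to the geometry of that saddle point, one forming bond at a time. The optimised structure has C10-C5 at 2.01 Å at the transition state. The forecast of 2.12 Å for C10-C5 is 0.11 Å longer than the calculated value and counts as a hit. The carbon-oxygen contact comes out with O1-C9 at 2.32 Å. The forecast of 2.60 Å for O1-C9 is 0.28 Å longer than the calculated value. For a yardstick, look at the finished ring, which has C10-C5 at 1.47 Å at the product end of the path and O1-C9 at 1.36 Å.

What remains is the look of the transition state, and for that we count electrons between the atoms. Charges are IAO charges and bond orders are Wiberg bond orders in the IAO basis, at B3LYP-D3(BJ)/def2-SVP. The two new links stand at a C10-C5 bond order of 0.38 at the transition state and an O1-C9 bond order of 0.13. Inside the old frameworks the computed structure has a C9-C5 bond order of 2.45 and an O4-C10 bond order of 1.90. The chain of partner A shows an O1-C3 bond order of 1.64, a C3-C7 bond order of 1.20 and a C7-C10 bond order of 1.45. Between the partners, partner A has taken up 0.20 e of charge at the transition state. On the orbitals of the separate molecules, the gap from the HOMO of partner A to the LUMO of partner B at B3LYP-D3(BJ)/def2-SVP, 8.2 eV, is larger than the gap from the HOMO of partner B to the LUMO of partner A at B3LYP-D3(BJ)/def2-SVP, 5.8 eV.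

Now set those bond orders against the ends of the path. Along the path the bonds change in one stage. The pair of forming bonds shows a synchronicity of 0.52 at the transition state. C10-C5 has covered 35% of the way to its product bond order at the transition state, and O1-C9 has covered 12% of the way to its product bond order. The two forming bonds have made 24% of their change in bond order on average. The blind forecast that the transition state would be central does not hold: this is an early transition state.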